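Read as drawn, the step `C=C[N:9]=[N+:2]=[N-:6].COC[C:1]1=[CH:7]CCC1>>C=C[N:9]1[N:2]=[N:6][C@@:1]2(COC)CCC[C@@H:7]12` places a vinyl group on N9 and a methoxymethyl group on C1, while C7 bears one hydrogen and stands next to C1 in a five-membered carbocycle. Partner A is `C=C[N:9]=[N+:2]=[N-:6]`, which bears N2, N6 and N9, and partner B is `COC[C:1]1=[CH:7]CCC1`, which bears C1 and C7. The step drawn here, read from left to right, is a 1,3-dipolar cycloaddition of an azide to an alkene. Two bonds form, N9-C7 and N6-C1, and they close a new five-membered ring fused to the carbocycle at C1 and C7. C7-C1 drops to a single bond, and N9-N2 drops to a single bond as well.

The forecaster reasoned that the alkene here would carry no activation and that both partners would have to give up much of their pi bonding before the new sigma bonds could pay it back. It reasoned that the vinyl group on N9 would spread the electrons of the dipole over a further pi system. The azide terminus should then be somewhat less eager to bond than that of a simple alkyl azide. The forecaster judged that these points would fix a figure for the barrier above the complex of the two partners. As for the geometry, the forecaster expected the two forming bonds to be unequal. The forecaster reasoned that the methoxymethyl group would hinder the approach of N6 to C1 and keep N6-C1 long. N9 should reach the unsubstituted ring carbon C7 more easily. The forecaster thought that the alkyl donor on C1 would push electron density toward C7. It concluded that N9-C7 would be the shorter of the two and the further along toward its final bond order.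

Now the transition state, where the reacting atoms form a ring of five atoms. The optimised saddle point shows lengths of 2.22 Å for N9-C7 and 2.15 Å for N6-C1 at the transition state. The guess that N9-C7 would be the shorter of the two did not hold. The forecast of 2.10 Å for N9-C7 came out 0.12 Å too short, which counts as a hit. The forecast of 2.30 Å for N6-C1 came out 0.15 Å too long, which counts as a hit. For comparison, the closed ring has an N9-C7 distance of 1.47 Å at the product end of the path and an N6-C1 distance of 1.49 Å.

The bond orders are of Wiberg's kind, in the IAO basis and the charges are IAO charges, at B3LYP-D3(BJ)/def2-SVP. How far, then, have the two forming bonds come? N9-C7 stands at 29% of its change in bond order at the transition state, and N6-C1 stands at 34% of its change in bond order. The blind forecast that N9-C7 would be further along than N6-C1 at the transition state stays open: the calculation does not settle it. On average the two forming bonds stand at 32% of their change in bond order at the transition state, and the transition state is early. Inside the partners, the calculation has a bond order of 1.50 for C7-C1 at the transition state and a bond order of 1.38 for N9-N2. Along the path, the path has a single stage. Which partner gives electrons at this point? Partner B has given up 0.10 e of charge at the transition state, and partner A has taken up 0.10 e of charge at the transition state.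

Energies come next. Unless something else is named, an energy here is an electronic energy with zero-point energy at ωB97M-V/def2-TZVP on geometries from B3LYP-D3(BJ)/def2-SVP in the gas phase and a barrier is counted from the complex of the two partners. What does it cost to bend each partner into shape? The electronic distortion energy of partner A at B3LYP-D3(BJ)/def2-SVP in the gas phase, 21.1 kcal/mol, is larger than that of partner B, 6.8 kcal/mol. The 21.1 kcal/mol of electronic energy to distort partner A, the 6.8 kcal/mol of electronic energy to distort partner B and the electronic interaction energy of -16.8 kcal/mol between them add up to the barrier of 11.1 kcal/mol in electronic energy above the separated molecules at B3LYP-D3(BJ)/def2-SVP in the gas phase. How high is the barrier from the complex? The calculation gives a 22.6 kcal/mol barrier at ωB97M-V/def2-TZVP//B3LYP-D3(BJ)/def2-SVP in the gas phase, in electronic energy with zero-point energy, above the complex of the two partners. The blind forecast of 21.0 kcal/mol for the barrier in electronic energy with zero-point energy above the complex of the two partners at ωB97M-V/def2-TZVP//B3LYP-D3(BJ)/def2-SVP in the gas phase came out 1.6 kcal/mol too low, which counts as a hit. Where does the step end? The triazoline product stands at a reaction energy of -25.9 kcal/mol at ωB97M-V/def2-TZVP//B3LYP-D3(BJ)/def2-SVP in the gas phase, in electronic energy with zero-point energy, between the minima at the two ends of the path.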